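`COC(OC)[C:8]1=[CH:6][CH2:7][O:5][S@@:2](=O)[CH2:4]1`

A dimethoxymethyl group sits on C8, a ring carbon doubly bonded to C6 and singly bonded to the methylene C4. C4 is bonded to the sulfur S2, which carries an exocyclic oxygen and the ring oxygen O5. O5 is bonded to the methylene C7, and C7 is bonded to C6. The ring as drawn has six atoms. The step as drawn is `COC(OC)[C:8]1=[CH:6][CH2:7][O:5][S@@:2](=O)[CH2:4]1>>COC(OC)[C:8]([CH:6]=[CH2:7])=[CH2:4].O=[S:2]=[O:5]`.

As drawn, from left to right, this step is a retro-hetero-Diels-Alder loss of sulfur dioxide from a sultine to a diene.

What changes in the ring? The two bonds C4-S2 and C7-O5 break. C4-C8 rises to a double bond and C6-C7 rises to a double bond, while C8-C6 drops to a single bond. O5-S2 rises to a double bond. At the transition state the reacting atoms form a ring of six atoms, on an exo path.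

How easily should the ring come apart? The forecaster reasoned that the carbon-sulfur bond at C4 was weak and that the carbon-oxygen bond at C7 was labile. It expected the ring to open readily. The forecaster thought the dimethoxymethyl group would slightly stabilise the developing diene. It reasoned from these points to a figure for the barrier.

And the energy of the whole step? The forecaster argued that two pi bonds would be regained in the products. It expected the loss of sulfur dioxide to be uphill on electronic energy alone.

How high is the barrier, then? Barriers are counted from the reactant at its lowest located minimum; unless something else is named they are given in electronic energy, in the gas phase, at ωB97M-V/def2-TZVP//B3LYP-D3(BJ)/def2-SVP. The calculation gives a 27.7 kcal/mol barrier in electronic energy above the reactant at its lowest located minimum at ωB97M-V/def2-TZVP//B3LYP-D3(BJ)/def2-SVP in the gas phase. The blind forecast of 21.0 kcal/mol for the barrier in electronic energy above the reactant at its lowest located minimum at ωB97M-V/def2-TZVP//B3LYP-D3(BJ)/def2-SVP in the gas phase came out 6.7 kcal/mol too low.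

What does a second starting point give? The computed path offers a 24.9 kcal/mol barrier in electronic energy above the minimum at the reactant end of the path at ωB97M-V/def2-TZVP//B3LYP-D3(BJ)/def2-SVP in the gas phase.

What do other levels give on the same geometries? The saddle point first shows a 22.5 kcal/mol barrier in electronic energy above the reactant at its lowest located minimum at B3LYP-D3(BJ)/def2-SVP in the gas phase. A further pair of values comes to a 30.5 kcal/mol barrier in electronic energy above the reactant at its lowest located minimum at M06-2X/6-311+G(d,p)//B3LYP-D3(BJ)/def2-SVP in the gas phase and a 28.0 kcal/mol barrier in electronic energy above the reactant at its lowest located minimum at M06-2X/def2-TZVP//B3LYP-D3(BJ)/def2-SVP in the gas phase. Set against B3LYP-D3(BJ)/def2-SVP, M06-2X/6-311+G(d,p)//B3LYP-D3(BJ)/def2-SVP raises the barrier, counted from the reactant at its lowest located minimum, by 8.0 kcal/mol, both in electronic energy in the gas phase. Set against B3LYP-D3(BJ)/def2-SVP, M06-2X/def2-TZVP//B3LYP-D3(BJ)/def2-SVP raises the barrier, counted from the reactant at its lowest located minimum, by 5.5 kcal/mol, both in electronic energy in the gas phase.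

Where does the step lead? The path ends with a reaction energy in electronic energy between the minima at the two ends of the path at B3LYP-D3(BJ)/def2-SVP in the gas phase that comes to 8.7 kcal/mol. Next comes a reaction energy in electronic energy between the minima at the two ends of the path at ωB97M-V/def2-TZVP//B3LYP-D3(BJ)/def2-SVP in the gas phase that comes to 6.4 kcal/mol. Then there is a reaction energy in electronic energy between the separate, relaxed molecules of the two sides at ωB97M-V/def2-TZVP//B3LYP-D3(BJ)/def2-SVP in the gas phase that comes to 13.7 kcal/mol. The blind forecast of 8.0 kcal/mol for the reaction energy in electronic energy between the separate, relaxed molecules of the two sides at ωB97M-V/def2-TZVP//B3LYP-D3(BJ)/def2-SVP in the gas phase came out 5.7 kcal/mol too low.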